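`C=[CH:9][N:3](N)C[C:2](O)=[CH2:5]`

The ring of four atoms in which the bonds change at the saddle point runs from N3 to C9, on to C5 and C2, and back to N3, and it belongs to this reaction: `C=[CH:9][N:3](N)C[C:2](O)=[CH2:5]>>C=[CH:9][CH2:5][C:2]1(O)C[N:3]1N`. In this step a carbon-carbon bond forms, a carbon-nitrogen bond forms, a carbon-nitrogen bond breaks and a carbon-carbon double bond becomes a single bond; the steps of its class, steps that start from one molecule, taken from two public data sets and computed anew, all share this pattern of bonds between the same elements. For the class it counts which bonds change and which of them share an atom, nothing else in the molecule; no member has more than 10 non-hydrogen atoms.

The reactant is an open chain of eight non-hydrogen atoms with two carbon-carbon double bonds. N3 carries three groups: an amino group, which makes the molecule a hydrazine, a vinyl group attached through C9, and a methylene group that links it to C2. C9 bears one hydrogen and is doubly bonded to an unlabelled terminal carbon. C2 is the carbon of an enol: it bears the hydroxyl group and the linking methylene group, and it is doubly bonded to C5, which carries two hydrogens. N3 and C2 are joined only through that methylene group. In the step, C9-C5 forms and N3-C2 forms, N3-C9 breaks, and C2-C5 drops to a single bond. New in the product is a ring of three atoms, made of N3, C2 and the linking methylene carbon. On that ring, C2 now bears the hydroxyl group and an allyl group, whose chain runs through C5 to C9, and N3 bears the amino group.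

Both barriers count from the minimum at the reactant end of the path, at B3LYP-D3(BJ)/def2-SVP in the gas phase, with geometries and harmonic frequencies of that level; in this class one molecule passes through the saddle point. The energy that vibrations keep at absolute zero, the zero-point energy, differs between starting point and saddle point: that difference is added to the electronic barrier. This step has an electronic barrier of 82.3 kcal/mol; with zero-point energy it stands at 80.0 kcal/mol: a correction of -2.3 kcal/mol. In the 180 steps counted for this class the median correction is -2.0 kcal/mol, four in five from -3.8 kcal/mol to -1.2 kcal/mol; this step's correction lies inside that range. Taking 2.0 kcal/mol off the electronic barrier of each of these steps gave the one with zero-point energy to within 1.8 kcal/mol in at least four cases in five: the margin to keep. Checked on this step itself: 80.3 kcal/mol from the rule, 80.0 kcal/mol from the calculation, a distance of 0.3 kcal/mol, inside the margin.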